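`CC(=O)OC[C:9](=[CH2:4])[CH-:7][N+:8]#[C:3]C>>CC(=O)OC[C:9]1=[CH:7][N:8]=[C:3](C)[CH2:4]1`

`C[C:3]#[N+:8][CH-:7][C:9](Oc1ccccc1)=[CH2:4]>>C[C:3]1=[N:8][CH:7]=[C:9](Oc2ccccc2)[CH2:4]1`

Each of the two reactions drawn here, read from left to right, is a 1,5-electrocyclisation of a C-vinyl nitrile ylide.

The two structures differ at one position, the group on C9: the acetoxymethyl member carries an acetoxymethyl group there, the phenoxy member a phenoxy group, and the rest of the drawing is the same in both. In the acetoxymethyl member a methylene carbon joins C9 to the oxygen of an acetate ester; in the phenoxy member an oxygen stands directly on C9 and links it to a phenyl ring. Each reactant is an open chain. C3 bears a methyl group and is drawn triple-bonded to N8, which carries the positive formal charge; N8 is bonded to C7, which carries the negative formal charge; C7 is bonded to C9, and C9 is double-bonded to the terminal methylene carbon C4. In both reactions the new bond C3-C4 forms, and no bond is drawn as breaking. C9-C4 drops to a single bond, C7-C9 rises to a double bond, and C3-N8 is drawn double in the product. The varied group thus sits on a reacting atom, C9, which is bonded to C4. Each product is a neutral five-membered ring with one nitrogen, bearing the methyl group and the varied group.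

At 1.0 kcal/mol or less a gap counts as too close to call; the geometries come from the gas phase for both media; the barriers are given in electronic energy, all of them at B3LYP-D3(BJ)/def2-SVP; the two barriers have the same kind of zero: the reactant at its lowest located minimum.

In the gas phase the calculation gives 16.1 kcal/mol for the acetoxymethyl member and 13.6 kcal/mol for the phenoxy member: the phenoxy member has the lower barrier, by 2.5 kcal/mol.

In a conductor-like polarizable continuum model of acetonitrile one finds a barrier of 14.3 kcal/mol for the acetoxymethyl member and of 13.3 kcal/mol for the phenoxy member; with 1.0 kcal/mol between the two, the barriers are too close to call.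

The acetoxymethyl member's barrier moves by -1.8 kcal/mol from the gas phase to the conductor-like model of acetonitrile, the phenoxy member's by -0.3 kcal/mol; taken as the phenoxy member's barrier less the acetoxymethyl member's, the gap is -2.5 kcal/mol in the gas phase and -1.0 kcal/mol in the conductor-like model of acetonitrile, a move of 1.5 kcal/mol.

Across 117 counted pairs of 104 reactions in this class, a single barrier moves by a median of 0.3 kcal/mol, the gap of a pair by a median of 0.3 kcal/mol, signs left aside; eight of ten gaps stay within 0.5 kcal/mol; 58 of the pairs have a gap that is called in the gas phase: in the conductor-like model of acetonitrile the order is kept in 49 of these, turned round in none and too close to call in 9; the count takes in this pair too.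

If a further pair of this class is in question, the gap in the gas phase stands for the gap in the conductor-like model of acetonitrile, give or take 0.5 kcal/mol in eight cases of ten; a single barrier moves no further here than a gap: 0.3 kcal/mol in the median against 0.3 kcal/mol; none of these numbers says how accurate the continuum model is.

This pair's gap moves by 1.5 kcal/mol, beyond the allowance of 0.5 kcal/mol; the pair's order, called in the gas phase, comes too close to call in the conductor-like model of acetonitrile.

How often such an estimate holds was counted on some computed cases of the class; for further cases it may hold less often.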